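Look at the structures with nothing but your eyes. The forecaster thought at once of a fragmentation in which the reactant would split into two molecules. Here is the reactant, `[H]/N=[CH:8]\[C@:6](N)(O)[CH3:7]`, and here are the products, `N[C:6](O)=[CH2:7]` and `N=[CH2:8]`. What has to change between these pictures? C7-H7 breaks, C6-C8 breaks, and C8-H7 forms. In the drawn product C6-C7 rises to a double bond. The reacting atoms H7, C7, C6 and C8 make a ring of four atoms at the transition state.

How did the forecaster get from there to a barrier? The forecaster reasoned that a four-centre hydrogen shift should be costly, because the hydrogen would have to bridge two carbons at an acute angle with poor overlap. It reasoned that two features should moderate the cost. The forecaster argued that the amino and hydroxy groups on C6 would support the developing double bond and would weaken the bond to C8. The forecaster judged C8 to be electrophilic, so that a hydride-like transfer onto it should be favourable. From this the forecaster expected a barrier under that of an unactivated four-centre shift.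

And the look of the saddle point? The forecaster expected it to lie past the midpoint, with the hydrogen closer to C8 than to C7. It pictured C7-H7 as stretched and expected C8-H7 to be shortened, with the carbon-carbon bond expected to be largely broken. The forecaster concluded that the transition state would be late.

The energies are electronic energies at B3LYP-D3/TZVP in the gas phase, each side as the set optimised it, each molecule on its own: the energies and the saddle point come from the RGD1 data set, which assigned the saddle point to this reaction with a trained classifier and reports no path followed from it at a DFT level. Ours are the bond orders (Wiberg, IAO basis) and the IAO charges, at B3LYP-D3(BJ)/def2-SVP on the set's geometries.

Take the geometry before anything else. Where does the hydrogen sit? The optimised saddle point has C8-H7 at 1.21 Å at the transition state. On that forming bond: the forecast of 1.35 Å for C8-H7 is 0.14 Å longer than the calculated value and counts as a hit. Now look at the other side of the hydrogen, where you find C7-H7 at 1.69 Å. The forecast of 1.45 Å for C7-H7 is 0.24 Å shorter than the calculated value. The carbon-carbon bond that breaks appears as C6-C8 at 1.69 Å.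

Lengths are one measure, bond orders another. How far has each bond come? For the two bonds to hydrogen: C8-H7 has made 74% of its change in bond order, and C7-H7 has made 76% of its change in bond order. For the carbon skeleton, C6-C8 has made 25% of its change in bond order. You can set the two breaking bonds side by side: the bond order of C7-H7 at the transition state, 0.23, is smaller than that of C6-C8, 0.71. The C6-C8 bond is less broken than the forecaster expected. The remaining carbon-carbon bond of the four-atom ring shows up as C6-C7 with a bond order of 1.12 at the transition state. Put the three into one figure: on average the three forming and breaking bonds stand at 58% of their change in bond order. As to where that places the saddle point, the blind forecast that the transition state would be late does not hold: this is a central transition state.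

Now the energies. What does the fragmentation cost between reactant and products? The calculation gives a 23.6 kcal/mol reaction energy. For the back reaction, you have a reverse barrier above the separate products that comes to 57.8 kcal/mol. And how high is the climb in the forward direction? The computed answer is a barrier above the reactant that comes to 81.4 kcal/mol. Set beside that number, the blind forecast of 55.0 kcal/mol for the barrier lies 26.4 kcal/mol under the calculated value.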